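`CO[C:3]1=[C:2](C)[C@H:1]2[C:9](=O)[O:8][C@@H:11]1[C:6](C(F)(F)F)=[CH:10]2`

Take C1-C9 and C11-O8: which bonds have to be made in this step, and which broken? Start from the reaction as drawn: `CO[C:3]1=[C:2](C)[C@H:1]2[C:9](=O)[O:8][C@@H:11]1[C:6](C(F)(F)F)=[CH:10]2>>O=[C:9]=[O:8].CO[c:3]1[cH:11][c:6](C(F)(F)F)[cH:10][cH:1][c:2]1C`. As drawn, from left to right, this step is a retro-Diels-Alder loss of carbon dioxide from the bicyclic adduct of a 2-pyrone and an alkyne.

You break two bonds, C1-C9 and C11-O8, and you make none between atoms that were apart. What is the reactant, `CO[C:3]1=[C:2](C)[C@@H:1]2[CH:10]=[C:6](C(F)(F)F)[C@H:11]1[O:8][C:9]2=O`? It is bicyclic: a six-membered carbon ring spanned by a bridge of one carbonyl carbon and one ring oxygen. Walk round that ring and you meet C1, C2, C3, C11, C6 and C10, with double bonds at C2-C3 and C10-C6. The bridge runs from C1 to C9, on to O8, and then to C11. C1 and C11 are the bridgeheads.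

What sits at those two atoms? Each carries one hydrogen. C1 has C2 as a neighbour, which bears a methyl group, and C10, which bears a hydrogen. C11 has C3 as a neighbour, which bears a methoxy group, and C6, which bears a trifluoromethyl group. C9 holds its carbonyl oxygen as well as O8.

And the products? One is carbon dioxide, `O=[C:9]=[O:8]`, built from C9, O8 and the carbonyl oxygen, and there O8-C9 rises to a double bond. The other, `CO[c:3]1[cH:11][c:6](C(F)(F)F)[cH:10][cH:1][c:2]1C`, is a benzene ring made of the six ring carbons. In it, C1-C2, C1-C10, C11-C3 and C6-C11 each gain double-bond character.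

A reaction energy is the difference between the separate, relaxed molecules of the two sides; electronic energies in the gas phase are used throughout; the geometries come from B3LYP-D3(BJ)/def2-SVP and stay the same at both levels. This step's reaction energy reads -50.3 kcal/mol at M06-2X/def2-TZVP and -47.2 kcal/mol at ωB97M-V/def2-TZVP, a shift of +3.1 kcal/mol. In this class, with 367 steps counted, the median shift is +2.7 kcal/mol, with eight of ten between +2.4 kcal/mol and +3.2 kcal/mol; among those counted, this step lies inside that span. On a further step of the class, its reaction energy at M06-2X/def2-TZVP plus 2.7 kcal/mol stands for the one at ωB97M-V/def2-TZVP, give or take 0.5 kcal/mol (how far that span reaches from its median); what the margin covers is the shift's spread among the counted steps, not the error of either level. Worked on this step, -50.3 kcal/mol plus 2.7 kcal/mol makes -47.6 kcal/mol; the calculation at ωB97M-V/def2-TZVP has -47.2 kcal/mol, a gap of 0.4 kcal/mol, inside the margin.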